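`C[C:9]([CH3:1])=[C:10](C)[N-:3][N+:2]#[C:4]c1cc(F)cc(F)c1`

Take the left-hand structure and read it atom by atom with me. C1 is a methyl carbon on C9, and C9 carries a second methyl group beside it. C9 is double-bonded to C10, which carries a third methyl group and N3. N3 bears the formal negative charge, its neighbour N2 the formal positive charge, and N2 is triple-bonded to C4. On C4 you find an aryl ring with two fluorine atoms, and no hydrogen at all. Now compare the two sides: `C[C:9]([CH3:1])=[C:10](C)[N-:3][N+:2]#[C:4]c1cc(F)cc(F)c1>>C[C:9](=[CH2:1])/[C:10](C)=[N:3]\[N:2]=[CH:4]\c1cc(F)cc(F)c1`.

As drawn, from left to right, this step is a [1,6] shift of hydrogen from a methyl group, cis to the dipole on the far carbon of the vinyl group, to the nitrile carbon of an N-vinyl nitrile imine, giving an azine. This shift is one of two rival steps of this nitrile imine, and this calculation does not show it to beat the other, ring closure to a 4H-pyrazole.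

What has to change to get from left to right? Follow H1. It starts on C1 and ends on C4, which now carries a hydrogen next to its aryl ring. So H1-C1 breaks and H1-C4 forms: one bond of each kind. Walk along the chain between them and you pass C1, C9, C10, N3, N2 and C4, six atoms in all. The drawing rearranges that chain as well. C1-C9 rises to a double bond, leaving a methylene end on C9. C9-C10 drops to a single bond, C10-N3 rises to a double bond, and N2-C4, drawn triple on the left, is drawn double on the right. The formal charges on N2 and N3 are gone on the right.

You will want two conventions in hand for the walk. Energies are given in electronic energy at B3LYP-D3(BJ)/def2-SVP in the gas phase and a barrier is counted from the minimum at the reactant end of the path, unless something else is named. Bond orders are Wiberg bond orders in the IAO basis.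

Now go along the path from the reactant end. Look at H1 and its two carbons, C1 and C4: at 26% of the stretch of the path in which the bonds change, the electronic energy at B3LYP-D3(BJ)/def2-SVP in the gas phase is 13.9 kcal/mol above the minimum at the reactant end of the path, with H1-C4 at 1.77 Å (bond order 0.11), H1-C1 at 1.13 Å (0.83).

Where does the transition state lie? The transition state lies at 50% of the stretch of the path in which the bonds change.

How high is it? The climb comes out as a 19.1 kcal/mol barrier above the minimum at the reactant end of the path, in electronic energy at B3LYP-D3(BJ)/def2-SVP in the gas phase, and beside it stands a 20.7 kcal/mol barrier above the minimum at the reactant end of the path, in electronic energy at ωB97M-V/def2-TZVP//B3LYP-D3(BJ)/def2-SVP in the gas phase.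

How far have the two bonds gone there? At the transition state the two forming and breaking bonds stand, on average, at 44% of their change in bond order; under 40% counts as early and over 60% as late, so it is central; the per cent of the stretch measures something else, the place on the way. The path has a single stage.

Turn once more to H1, C1 and C4: at 95% of the stretch of the path in which the bonds change, the electronic energy at B3LYP-D3(BJ)/def2-SVP in the gas phase is 2.3 kcal/mol above the minimum at the reactant end of the path, with H1-C4 at 1.10 Å (bond order 0.87), H1-C1 at 1.98 Å (0.04).

The point at 95% of that stretch is not the path's end: its energy stands 27.9 kcal/mol above the minimum at the product end of the path. For the whole step you have a reaction energy of -25.6 kcal/mol between the minima at the two ends of the path, in electronic energy at B3LYP-D3(BJ)/def2-SVP in the gas phase. On the same geometries the more reliable ωB97M-V/def2-TZVP gives this step a reaction energy of -33.0 kcal/mol.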